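The question is how high the barrier is for carrying the silyl group of `CC(=O)[C:4]1=[CH:8][CH:6]=[CH:7][C@H:5]1[Si:9](C)(C)C` over to the ring position it holds in `CC(=O)C1=C[C@H]([Si](C)(C)C)C=C1`, and how far that number differs from level to level.

As drawn, the five-membered ring carries two substituents: an acetyl group on C4 and a trimethylsilyl group on C5, which also bears a hydrogen. C5 is bonded to C4 and C7, so the carbon with the silyl group stands next to the carbon with the acetyl group. The ring double bonds are C8-C4 and C7-C6, and C6-C8 links them. In the product the silyl group stands on C7 and the acetyl group is still on C4. Si9-C7 forms and Si9-C5 breaks. C5-C4 and C6-C8 rise to double bonds, and C7-C6 and C8-C4 drop to single bonds.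

As drawn, from left to right, this step is a [1,5]-sigmatropic shift of a silyl group around a cyclopentadiene ring.

The saddle point and the minima on both sides were optimised at B3LYP-D3(BJ)/def2-SVP, and each other level is a single point on those geometries. Two things are open. What does each other level do to the barrier, and what barrier stands at each level? The level is B3LYP-D3(BJ)/def2-SVP in the gas phase and the energies are given in electronic energy, unless something else is named; a barrier is counted from the reactant at its lowest located minimum.

The shifts come ahead of the barriers themselves. Going from B3LYP-D3(BJ)/def2-SVP to M06-2X/6-31G(d)//B3LYP-D3(BJ)/def2-SVP, in electronic energy in the gas phase, lowers the barrier, counted from the reactant at its lowest located minimum, by 2.8 kcal/mol. The second level has the same functional on another basis set: going from B3LYP-D3(BJ)/def2-SVP to M06-2X/6-311+G(d,p)//B3LYP-D3(BJ)/def2-SVP, in electronic energy in the gas phase, lowers the barrier, counted from the reactant at its lowest located minimum, by 2.7 kcal/mol. The third level has another functional on the basis set of the geometry's own level: going from B3LYP-D3(BJ)/def2-SVP to ωB97X-D/def2-SVP//B3LYP-D3(BJ)/def2-SVP, in electronic energy in the gas phase, moves the barrier, counted from the reactant at its lowest located minimum, by 0.5 kcal/mol, which counts as about the same.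

Now the barriers, in the same order, starting from the geometry's own level. The passage of the silyl group from C5 to C7 costs a barrier of 14.6 kcal/mol in electronic energy above the reactant at its lowest located minimum at B3LYP-D3(BJ)/def2-SVP in the gas phase. The first of the other levels assigns the step a barrier of 11.9 kcal/mol in electronic energy above the reactant at its lowest located minimum at M06-2X/6-31G(d)//B3LYP-D3(BJ)/def2-SVP in the gas phase. For the second, the saddle point stands at a barrier of 11.9 kcal/mol in electronic energy above the reactant at its lowest located minimum at M06-2X/6-311+G(d,p)//B3LYP-D3(BJ)/def2-SVP in the gas phase. The third gives the step a barrier of 14.1 kcal/mol in electronic energy above the reactant at its lowest located minimum at ωB97X-D/def2-SVP//B3LYP-D3(BJ)/def2-SVP in the gas phase.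

What separates the two sides of the step in energy? The geometry's own level gives a reaction energy of 4.0 kcal/mol in electronic energy between the separate, relaxed molecules of the two sides at B3LYP-D3(BJ)/def2-SVP in the gas phase. The first of the other levels has a reaction energy of 2.9 kcal/mol in electronic energy between the separate, relaxed molecules of the two sides at M06-2X/6-31G(d)//B3LYP-D3(BJ)/def2-SVP in the gas phase. The second comes to a reaction energy of 2.8 kcal/mol in electronic energy between the separate, relaxed molecules of the two sides at M06-2X/6-311+G(d,p)//B3LYP-D3(BJ)/def2-SVP in the gas phase. The third has a reaction energy of 2.8 kcal/mol in electronic energy between the separate, relaxed molecules of the two sides at ωB97X-D/def2-SVP//B3LYP-D3(BJ)/def2-SVP in the gas phase.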